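Which bonds have to be made and broken in `CS[C:9](=[S:6])[O:2][CH2:1][CH2:3]c1cccc(F)c1>>CS[C:9]([SH:6])=[O:2].Fc1cccc([CH:3]=[CH2:1])c1`? As drawn, from left to right, this step is a Chugaev elimination. You need one new bond, H3-S6, and you lose two, H3-C3 and C1-O2. What is the molecule on the left? It is `CS[C:9](=[S:6])[O:2][CH2:1][CH2:3]c1cccc(F)c1`, a xanthate ester. At its centre stands C9, joined to the thiocarbonyl sulfur S6, to the ester oxygen O2 and to a methylsulfanyl group. O2 links C9 to the methylene carbon C1, and C1 is joined to C3. What sits on C3? C3 bears H3 and a phenyl ring, and that ring carries a fluorine meta to C3. What do you get on the right? You get two molecules. One is `CS[C:9](=[O:2])[SH:6]`: the former H3 sits on S6 as a thiol hydrogen, C9-S6 drops to a single bond, and O2-C9 rises to a double bond, the carbonyl of this product. The other is `[CH2:1]=[CH:3]c1cccc(F)c1`, meta-fluorostyrene. Its carbons C3 and C1 have lost H3 and O2, and C3-C1 rises to a double bond. C1 is now the terminal methylene of the vinyl group, and C3 is the carbon that bears the ring.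

The class is one in which one molecule becomes two; a single level serves throughout, B3LYP-D3(BJ)/def2-SVP in the gas phase, for geometries and harmonic frequencies too; both reaction energies are taken between the separate, relaxed molecules of the two sides, the reactant side's energy being taken off the product side's; each species counts as an ideal gas at 1 atm, 298.15 K. For this step the calculation gives a reaction energy of 13.9 kcal/mol in electronic energy and of -4.1 kcal/mol in free energy: its correction is -18.0 kcal/mol. -13.5 kcal/mol is the entropy term by itself: splitting one molecule into two trades vibration for translation and rotation; the remaining -4.5 kcal/mol of the correction comes from zero-point energy and thermal enthalpy. Over 8,144 computed steps of every class in which one molecule becomes two (up to 24 non-hydrogen atoms), the correction has a median of -15.1 kcal/mol, and four in five lie between -17.1 kcal/mol and -13.3 kcal/mol; without a class to go by, the estimate is the electronic reaction energy less 15.1 kcal/mol, give or take 2.0 kcal/mol. That margin comes from the steps counted, most of which lose a small molecule, and does not hold for every class: many steps that split a molecule take off about 18 kcal/mol. Among 152 counted steps of this class the median correction is -18.1 kcal/mol; -19.3 kcal/mol to -17.2 kcal/mol holds four in five; this step lies inside that range. With the class known, take 18.1 kcal/mol off a further step's electronic reaction energy to get the one in free energy, with a margin of 1.2 kcal/mol, that range's farthest reach from its median; the two margins come from how far the corrections scatter; the error of the level itself is in neither. For this step the count of molecules alone leads to -1.2 kcal/mol, the calculation to -4.1 kcal/mol: a gap of 2.9 kcal/mol, outside the count's margin of 2.0 kcal/mol. Worked with the class's median, 13.9 kcal/mol less 18.1 kcal/mol comes to -4.2 kcal/mol, 0.1 kcal/mol from the computed -4.1 kcal/mol, inside the class's margin of 1.2 kcal/mol; here the class's rule comes nearer.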